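`[CH3:5][OH:7].FC(F)[C:6](c1cccc(C(F)(F)F)c1)=[O:1]>>[CH2:5]=[O:7].FC(F)[C@H:6](c1cccc(C(F)(F)F)c1)[OH:1]`

`[CH3:5][OH:7].COc1cccc([C:6](C(F)F)=[O:1])c1>>[CH2:5]=[O:7].COc1cccc([C@H:6](C(F)F)[OH:1])c1`

The two reactions shown share their class: either one, taken from left to right as drawn, is an uncatalysed transfer of two hydrogens from an alcohol to a carbonyl group.

Methanol stands on the left-hand side of both the 3-(trifluoromethyl)phenyl member and the 3-methoxyphenyl member, beside an aryl ketone whose carbonyl carbon C6 carries oxygen O1, a difluoromethyl group and the aryl ring. In methanol, H5 sits on carbon C5 and H7 on oxygen O7. The right-hand side of each member holds formaldehyde, made up of C5 and O7, and a secondary alcohol in which C6 bears the former H5 and O1 bears the former H7. The bonds H5-C6 and H7-O1 are new on the right-hand side; H5-C5 and O7-H7 are gone. C5-O7 rises to a double bond, and C6-O1 drops to a single bond. The one group that is changed from member to member is the aryl group on C6: a 3-(trifluoromethyl)phenyl group in the one, a 3-methoxyphenyl group in the other. On each side of each reaction this group is bonded directly to C6, an atom whose bonds change. Within it, the trifluoromethyl group or the methoxy group stands at a meta position of the ring, two ring bonds from the ring carbon attached to C6.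

The four reaction energies are computed at B3LYP-D3(BJ)/def2-SVP for the gas phase; the same structures, optimised at B3LYP-D3(BJ)/def2-SVP, are used for both kinds of energy, and the harmonic frequencies come from that level; a reaction energy is, for both members, the difference between the separate, relaxed molecules of the two sides, left-hand side subtracted from right-hand side; lower means further towards the negative; at 1.0 kcal/mol or less apart, two reaction energies are too close to call; free energy is meant at 298.15 K, with each molecule as an ideal gas at 1 atm. In electronic energy, 3.1 kcal/mol is computed as the reaction energy of the 3-(trifluoromethyl)phenyl member, 4.6 kcal/mol as that of the 3-methoxyphenyl member, so that the 3-(trifluoromethyl)phenyl member lies 1.5 kcal/mol lower. In free energy the reaction energy of the 3-(trifluoromethyl)phenyl member is 3.7 kcal/mol and that of the 3-methoxyphenyl member 4.9 kcal/mol: the 3-(trifluoromethyl)phenyl member is lower in reaction energy by 1.2 kcal/mol. The 3-methoxyphenyl member's reaction energy less the 3-(trifluoromethyl)phenyl member's equals the energy of an exchange on paper, in which the 3-methoxyphenyl member's reaction runs forwards and the 3-(trifluoromethyl)phenyl member's backwards. On going from electronic energy to free energy the reaction energy of the 3-(trifluoromethyl)phenyl member shifts by +0.6 kcal/mol, the one of the 3-methoxyphenyl member by +0.3 kcal/mol; the difference was +1.5 kcal/mol and becomes +1.2 kcal/mol: a change of 0.3 kcal/mol. For 242 pairs from 215 reactions of the class, by size, reaction energies shift by 0.9 kcal/mol in the median and differences change by 0.4 kcal/mol; eight in ten differences change by no more than 0.9 kcal/mol; for the 153 pairs that can be ranked in electronic energy, the ranking in free energy is the same in 142, reversed in none and too close to call in 11; this pair is part of that count. If the pair is a new one of this class, no correction is applied: the difference in electronic energy is taken over in free energy, and eight times out of ten that misses by 0.9 kcal/mol or less; the lower member stays the lower in 142 of 153 pairs that can be ranked; the 0.4 kcal/mol of a difference compares with 0.9 kcal/mol for a reaction energy on its own: at least double; agreement between the two settings is counted; the accuracy of the harmonic treatment is a separate matter. This pair: a change of 0.3 kcal/mol in the difference, within the 0.9 kcal/mol that covers eight pairs in ten; the 3-(trifluoromethyl)phenyl member stays the lower member, in electronic energy and in free energy.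

How often such an estimate holds was counted on some computed cases of the class; for further cases it may hold less often.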